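`CC(=O)N(C)c1cc[n:7][c:1]([N:6]=[N+:9]=[N-:3])c1`

One bond has to be made in this step, N7-N3, which joins the free end of the azide group to the pyridine nitrogen, and none has to be broken outright. C1-N6, drawn as a single bond in the reactant, gains double-bond character in the product. The starting molecule is `CC(=O)N(C)c1ccnc(N=[N+]=[N-])c1`, labelled on its reacting atoms as `CC(=O)N(C)c1cc[n:7][c:1]([N:6]=[N+:9]=[N-:3])c1`. Its core is a pyridine, a six-membered ring of five carbons and one nitrogen, N7. The ring carbon C1 stands directly beside N7 and carries the azide group, a chain of three nitrogens attached through N6, with N9 in the middle and N3 at the free end. As drawn, N9 bears a formal positive charge and N3 a formal negative charge. The other neighbour of N7 is a ring carbon that carries only hydrogen. The single remaining substituent is an amide group, whose nitrogen bears a methyl group and an acetyl group and is attached directly to the ring. Its ring carbon lies opposite N7, and one unsubstituted ring carbon separates it from C1. The product is `CC(=O)N(C)c1ccn2nnnc2c1`, labelled as `CC(=O)N(C)c1cc[n:7]2[c:1](c1)[n:6][n:9][n:3]2`. The atoms N7, C1, N6, N9 and N3 now make up a five-membered ring of four nitrogens and one carbon, fused to the six-membered ring through the shared atoms N7 and C1. N7 has three ring neighbours in the product, and the drawn structure carries no formal charges. The amide group stays on the same ring carbon of the six-membered ring, outside the new ring, and it is drawn unchanged.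

For this reaction's class there is a card, counted over 57 reactions that we computed ourselves; as drawn, each is an azide-tetrazole ring closure, and each has a path that joins its two ends; all of them start from a 2-azidopyridine with a group at position 4. The level is ωB97M-V/def2-TZVP//B3LYP-D3(BJ)/def2-SVP in the gas phase, the energies are electronic, and a barrier counts from the minimum at the reactant end of the path. On the card the middle eight tenths of the barriers run from 19.7 kcal/mol to 20.4 kcal/mol, around a median of 20.1 kcal/mol. The card's test on itself: each member is left out in turn and given the median of the others; the mean absolute error is 0.2 kcal/mol, and 100% of the estimates lie within two kcal/mol. For this reaction the estimate, the median of the other members, is 20.1 kcal/mol. Computed for this reaction itself, the barrier is 19.7 kcal/mol. That lies at the lower edge of the span of the card's middle eight tenths. At 0.4 kcal/mol too high, the estimate's miss is about as large as the card's mean error of 0.2 kcal/mol. At the saddle point, for N7-N3 the card's middle eight tenths run from 1.97 Å to 1.99 Å, the card's estimate is 1.98 Å, the calculated length 1.99 Å. By how far its bonds have changed, this is an early transition state.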